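The forecaster could see the structures and which bonds change; it could see no number of the calculation. What does the drawing itself fix? The step as drawn: `C[C:8]1(C)[CH:2]=[CH:7][CH:3]=[CH:4][S:9]1>>C[C:8](C)=[CH:2]/[CH:7]=[CH:3]\[CH:4]=[S:9]`. The ring on the left has six atoms. Going round it, one meets S9, C8, C2, C7, C3 and C4. C8 is the saturated ring carbon and carries two methyl groups. S9-C8 breaks. C8-C2, C7-C3 and S9-C4 rise to double bonds, while C2-C7 and C3-C4 drop to single bonds. The step drawn here, read from left to right, is a six-electron ring opening of a 2H-thiopyran, in which the bond from sulfur to the saturated ring carbon breaks, to an open-chain thiocarbonyl compound with a cis middle double bond.

What stays hidden from the drawing? Three things: how high the barrier is, how long S9-C8 is at the transition state, and where that transition state lies between the two ends.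

The forecaster reasoned that the two methyl groups on C8 would stabilise the partial positive character building there as the bond lengthens. The forecaster judged the carbon-sulfur double bond of the product to be intrinsically weak, so the opening should not be strongly driven and the transition state should not be pulled toward the reactant side. The forecaster thought the ring bond long and soft, and it expected that bond to stretch considerably on the way to the transition state. The forecaster concluded that the transition state would be central, of roughly even character between closed and open forms. S9-C8 there should lie well beyond a normal single bond and well short of the separation in the open chain. For the barrier, the forecaster argued that the weak, polarizable carbon-sulfur bond and the alkyl stabilisation at C8 should keep the climb in check. It reasoned that the thiocarbonyl group being formed should push the other way.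

Each of those questions needs a number, and each number needs its terms. The level is ωB97M-V/def2-TZVP//B3LYP-D3(BJ)/def2-SVP in the gas phase and the energies are given in free energy (low modes after Grimme, 1 M), unless something else is named; a barrier is counted from the reactant at its lowest located minimum.

What separates the two ends of the step? The calculation gives a 14.5 kcal/mol reaction energy in free energy (low modes after Grimme, 1 M) between the separate, relaxed molecules of the two sides at ωB97M-V/def2-TZVP//B3LYP-D3(BJ)/def2-SVP in the gas phase. Is there one transition state to count to? The optimised structure has a single imaginary frequency of 256i cm-1, and along the path the bonds change in one stage. How high does it stand, then? The climb to it comes out as a 29.2 kcal/mol barrier in free energy (low modes after Grimme, 1 M) above the reactant at its lowest located minimum at ωB97M-V/def2-TZVP//B3LYP-D3(BJ)/def2-SVP in the gas phase. The blind forecast of 26.0 kcal/mol for the barrier in free energy (low modes after Grimme, 1 M) above the reactant at its lowest located minimum at ωB97M-V/def2-TZVP//B3LYP-D3(BJ)/def2-SVP in the gas phase came out 3.2 kcal/mol too low.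

Next comes the breaking bond: how long has it become at the top of that climb? The computed path takes it from S9-C8 at 1.87 Å at the reactant end of the path to S9-C8 at 2.65 Å at the transition state. The forecast of 2.25 Å for S9-C8 came out 0.40 Å too short.

That leaves the position of the transition state. A sceptic would ask how far each bond has moved between its two drawn forms. By bond order is meant the Wiberg bond order in the IAO basis, by charge the IAO charge, at B3LYP-D3(BJ)/def2-SVP. The breaking bond stands at an S9-C8 bond order of 0.28 at the transition state. For the bonds drawn double in the open chain, the optimised structure has an S9-C4 bond order of 1.55, a C8-C2 bond order of 1.46 and a C7-C3 bond order of 1.44. The bonds drawn single in the open chain come out with a C2-C7 bond order of 1.37 and a C3-C4 bond order of 1.37. Measured against the two ends of the path, S9-C8 has made 74% of its change in bond order. The blind forecast that the transition state would be central does not hold: the transition state is late.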